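Which groups sit on the reacting atoms can be read straight from the drawing: `COC(=O)[c:5]1c(=O)o[cH:3][cH:1][cH:4]1.C[C:2](C(F)(F)F)=[CH2:9]>>COC(=O)[C@:5]12C(=O)O[C@H:3]([CH:1]=[CH:4]1)[C@@:2](C)(C(F)(F)F)[CH2:9]2`. As drawn, from left to right, this step is a Diels-Alder reaction of a 2-pyrone with an alkene.

What does the cyclic molecule bring? It is a six-membered ring of five carbons and one oxygen. C5 carries the methyl ester group and has the ring carbonyl carbon as its neighbour. C3 bears one hydrogen and is bonded to the ring oxygen. C1 and C4 stand between these two carbons, each with one hydrogen, and the double bonds are drawn at C5-C4 and C1-C3.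

What does the alkene bring? Its double bond joins C2 and C9. C9 is a methylene end, and C2 carries a methyl group and a trifluoromethyl group.

Which bonds change? Two bonds form: C5-C9 joins the methylene end to the ester-bearing carbon, and C3-C2 joins the carbon beside the ring oxygen to the carbon with the methyl and trifluoromethyl groups. C9-C2 drops to a single bond. C5-C4 drops to a single bond. C1-C3 drops to a single bond. C4-C1 rises to a double bond.

What is new in the product? It is bicyclic: a new six-membered carbon ring runs through C5, C4, C1, C3, C2 and C9, and the ring carbonyl group and ring oxygen form a bridge between C5 and C3. C5 and C2 are each bonded to four carbons, C3 bears one hydrogen, the ring oxygen and two carbons, and C9 is a methylene group between C5 and C2.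

On geometries from B3LYP-D3(BJ)/def2-SVP throughout: electronic energies in the gas phase, with barriers from the separated molecules. -12.6 kcal/mol: by so much this step's barrier moves from B3LYP/def2-SVP, 28.8 kcal/mol, to B3LYP-D3(BJ)/def2-SVP, 16.2 kcal/mol. Of its class 180 steps are computed alike: for them that move has a median of -12.4 kcal/mol, and eight of ten lie between -13.5 kcal/mol and -11.0 kcal/mol: this step lies inside that span. To estimate the barrier at B3LYP-D3(BJ)/def2-SVP of a next step computed alike, take its barrier at B3LYP/def2-SVP, add the median of the class and keep 1.4 kcal/mol as allowance; eight of ten or more of the counted steps lay inside. This step's own barriers, 28.8 kcal/mol at B3LYP/def2-SVP and 16.2 kcal/mol at B3LYP-D3(BJ)/def2-SVP, differ by 12.6 kcal/mol; the class's median added gives a sum of 16.4 kcal/mol, 0.2 kcal/mol away: within the allowance. This step belongs to the 180 steps counted.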